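`CC(C)=C(N)N[CH:6](C)[OH:3]`

The ring of atoms in which the bonds change has four members at the saddle point: C6, O3, H3 and H6. They belong to this step: `CC(C)=C(N)N[CH:6](C)[OH:3]>>CC(C)=C(N)N[C:6](C)=[O:3].[H][H]`. This step is classed by the bonds that change in it: a hydrogen-hydrogen bond forms, a carbon-hydrogen bond breaks, a hydrogen-oxygen bond breaks and a carbon-oxygen single bond becomes a double bond; the other members are steps that start from one molecule, taken from two public data sets and computed anew, that share this pattern. The class takes in which changing bonds share an atom and leaves out all else in a structure; in size the members go up to 9 non-hydrogen atoms.

What is the starting molecule? It is a single neutral molecule, `CC(C)=C(N)N[CH:6](C)[OH:3]`, with no ring as drawn. Its carbon C6 carries four substituents: a methyl group, the hydrogen H6, the oxygen O3 and a nitrogen. That nitrogen bears one hydrogen and links C6 to a carbon-carbon double bond. One carbon of that double bond bears the linking nitrogen and an amino group; the other bears two methyl groups.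

Where do the two reacting hydrogens stand? H6 is bonded to C6 and H3 is bonded to O3, and these two heavy atoms are joined by the single bond C6-O3.

Which bonds change? C6-H6 breaks. O3-H3 breaks. H3-H6 forms, between two hydrogens that stand on neighbouring atoms in the reactant. C6-O3 rises to a double bond.

What is new in the products? H3 and H6 leave as dihydrogen, `[H][H]`. In `C[C:6](=[O:3])NC(N)=C(C)C` C6 carries three groups, the methyl group, the nitrogen and O3, and O3 bears C6 alone.

Measured from the minimum at the reactant end of the path, the two barriers share one level, B3LYP-D3(BJ)/def2-SVP, which also gave geometries and harmonic frequencies; the gas counts as ideal, 1 atm, 298.15 K; in this class one molecule passes through the saddle point. The Gibbs free energy of activation is the electronic barrier plus the changes in zero-point energy and thermal enthalpy, plus the entropy term, which is minus the temperature times the change in entropy. In electronic energy the barrier is 67.2 kcal/mol, in free energy 60.7 kcal/mol: this step's correction comes to -6.5 kcal/mol. In the 102 steps counted for this class the median correction is -5.9 kcal/mol, four in five from -6.9 kcal/mol to -5.4 kcal/mol; this step's correction lies inside that range. A margin of 1.0 kcal/mol around the electronic barrier less 5.9 kcal/mol took in at least four in five of these steps: keep it for a further step. Applied here the rule yields 61.3 kcal/mol, the calculation 60.7 kcal/mol; that leaves 0.6 kcal/mol, which is inside the margin.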